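`N[C:6](N)=[C:4](N)N.C[O:1][CH2:9]C`

What sits at the reacting atoms as drawn? C4 and C6, the two carbons of the double bond of tetraaminoethene, `N[C:6](N)=[C:4](N)N`, each carry two amino groups. Oxygen O1 of ethyl methyl ether, `C[O:1][CH2:9]C`, carries a methyl group and the methylene carbon C9, and C9 bears a methyl group and two hydrogens. The reaction as drawn is `N[C:6](N)=[C:4](N)N.C[O:1][CH2:9]C>>C[O:1][C:4](N)(N)[C:6](N)(N)[CH2:9]C`.

A class here gathers steps in which the same bonds change; in this step a carbon-carbon bond forms, a carbon-oxygen bond forms, a carbon-oxygen bond breaks and a carbon-carbon double bond becomes a single bond; its fellow members are steps that start from two molecules, from a public data set, recomputed here.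

In the steps of one class the same bonds change and the same ones share an atom; the members have at most 10 non-hydrogen atoms.

Which bond of the ether is given up? C9-O1 breaks, and it is the one bond that breaks in this step. That leaves two fragments of the ether: O1 with its methyl group, a methoxy group, and C9 with its methyl group, an ethyl group.

Which atoms receive the two fragments? C9 bonds to C6, and the new bond C9-C6 forms. O1 bonds to C4, and the new bond O1-C4 forms. The two receiving carbons are the two ends of one double bond, and each takes one fragment.

What becomes of that double bond? C4-C6 drops to a single bond. In the product, `C[CH2:9][C:6](N)(N)[C:4](N)(N)[O:1]C`, C4 bears a methoxy group and two amino groups, and C6 bears an ethyl group and two amino groups.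

How are the reacting atoms linked at the saddle point? There O1, C9, C6 and C4 form a ring of four atoms.

In this class two molecules meet at the saddle point; level, geometries and harmonic frequencies: B3LYP-D3(BJ)/def2-SVP; ideal gases, 298.15 K, 1 atm each; barriers count from the separated molecules.

To reach a free energy of activation the electronic barrier is corrected for zero-point energy, for thermal enthalpy and, through minus the temperature times its change, for entropy.

This step has an electronic barrier of 79.5 kcal/mol; in free energy it stands at 87.9 kcal/mol: a correction of +8.4 kcal/mol.

The entropy term alone comes to +10.6 kcal/mol: at the saddle point two molecules move as one unit, and free motion has turned into vibration.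

170 of this class's steps give a median correction of +12.6 kcal/mol; their middle four fifths span +9.8 kcal/mol to +14.2 kcal/mol; the step told here lies under that range.

An estimate for a further step of the class: its electronic barrier and 12.6 kcal/mol on top, give or take 2.8 kcal/mol; at least four counted steps in five bear that out.

This step's own sum, 92.1 kcal/mol, misses the computed 87.9 kcal/mol by 4.2 kcal/mol: outside the margin. B3LYP-D3(BJ)/def2-SVP puts this step's electronic barrier too low: on the same geometries ωB97M-V/def2-TZVP gives 87.8 kcal/mol.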